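A: The forecaster thought of a carbene on seeing `O[C@@H:7]1C[O+:6]=[C-:5]C1` beside `O[C@@:7]12C[O:6][C@@H:5]1C2`. It reasoned that C5 would be a divalent carbon steadied by the neighbouring ring oxygen O6, and that this support should dull its appetite for a carbon-hydrogen bond.

B: What do the drawings themselves say about the bonds?

A: C7 carries the hydroxyl group and H7. C7-H7 breaks, C5-H7 forms, and C7-C5 forms as a new bond inside the five-membered ring. The three reacting atoms make a ring of three at the saddle point. The product is one bicyclic molecule.

B: How did the forecaster argue toward a barrier?

A: In two directions. The forecaster reasoned that the hydroxyl group on C7 should make H7 easy to hand over, and that it could steady positive character on C7. Against that, the forecaster argued that the oxygen next to C5 should make C5 a poorer taker of H7. It reasoned further that the tight triangle inside a small ring would cost energy at the transition state. From these the forecaster concluded that the barrier should lie above that of a simple alkyl carbene insertion, but that it should stay within reach.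

B: And the geometry?

A: The forecaster assumed a steadied carbene and a product that gains only part of what such an insertion would usually give. It reasoned that the transition state should therefore be central. The forecaster pictured C7-H7 stretched beyond its normal length, and it expected C7-C5 to be long compared with a finished bond.

B: Then the calculation. What are the lengths?

A: The calculation gives C7-H7 at 1.09 Å in the reactant as the data set optimised it. At the saddle point it gives 1.33 Å for C7-H7 and 1.37 Å for C5-H7 and 1.88 Å for C7-C5 at the transition state. For comparison, the calculation puts C7-C5 at 1.49 Å in the product as the data set optimised it and C5-H7 at 1.08 Å.

B: Is it one clean mode?

A: The calculation finds a single imaginary frequency of 991i cm-1.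

B: How far has each bond changed?

A: A word on terms: by bond order is meant the Wiberg bond order in the IAO basis, by charge the IAO charge, at B3LYP-D3(BJ)/def2-SVP on the data set's geometries. C7-H7 has made 54% of its change in bond order at the transition state. C5-H7 has made 49% of its change in bond order, and C7-C5 has made 44% of its change in bond order. Over the set, the three forming and breaking bonds have made 49% of their change in bond order on average.

B: Does C7 take on positive charge?

A: The calculation gives C7 with a charge of 0.08 e in the reactant as the data set optimised it and then C7 with a charge of 0.19 e at the transition state.

B: Now the energies. Under which convention?

A: For the energies, what follows is enthalpy at ωB97X-D3/def2-TZVP in the gas phase wherever nothing else is named, with each barrier counted from the reactant as the data set optimised it. The data set of Grambow, Pattanaik and Green reports no path followed down from this saddle point; it checked that the motion of the imaginary mode fits the bonds that change; the energies at ωB97X-D3/def2-TZVP are the set's, and the bond orders, the charges and any energy named at B3LYP-D3(BJ)/def2-SVP are ours, on the set's geometries. The data set lists this step in the opposite direction: the side told here as the reactant is the one that it lists as the product, and the barrier told here is counted from the data set's own energies of the saddle point and of that side.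

B: How high is the climb?

A: The calculation gives a 47.7 kcal/mol barrier in enthalpy at ωB97X-D3/def2-TZVP in the gas phase (above the reactant as the data set optimised it).

B: And the balance between the two sides?

A: The calculation gives a -6.7 kcal/mol reaction energy in enthalpy at ωB97X-D3/def2-TZVP in the gas phase (between the two sides as the data set optimised them). For the way back it gives a reverse barrier in enthalpy at ωB97X-D3/def2-TZVP in the gas phase (above the product as the data set optimised it) that comes to 54.5 kcal/mol.

B: Item by item, then. The position?

A: On the look of the saddle point: the blind forecast that the transition state would be central holds: the saddle point is central.

B: The bond to hydrogen?

A: On C7-H7: the blind forecast of 1.30 Å for C7-H7 at the transition state came out 0.03 Å too short, which counts as a hit.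

B: The carbon-carbon distance?

A: On C7-C5: the forecast of 2.10 Å for C7-C5 came out 0.22 Å too long.

B: And the barrier?

A: On the height: the blind forecast of 23.0 kcal/mol for the barrier in enthalpy at ωB97X-D3/def2-TZVP in the gas phase (above the reactant as the data set optimised it) came out 24.7 kcal/mol too low.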